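`COC(=O)[C:8]#[N+:4][N-:5]C.c1coc([C:1]#[N:7])n1`

The bonds to be made are C8-N7 and N5-C1, in the reaction drawn as `COC(=O)[C:8]#[N+:4][N-:5]C.c1coc([C:1]#[N:7])n1>>COC(=O)[c:8]1[n:4][n:5](C)[c:1](-c2ncco2)[n:7]1`. The step drawn here, read from left to right, is a 1,3-dipolar cycloaddition of a nitrile imine to a nitrile. One molecule, `C[N-:5][N+:4]#[C:8]C(=O)OC`, is the nitrile imine, a chain of three atoms: C8, N4 and N5. C8 is its carbon end; it bears a methyl ester group and is triple-bonded to N4, which carries the formal positive charge. N5 is its nitrogen end; it carries the formal negative charge and a methyl group, and a single bond joins it to N4. The other molecule, `[N:7]#[C:1]c1ncco1`, is the nitrile: a cyano group, C1 triple-bonded to N7, on the ring carbon that lies between the oxygen and the nitrogen of an oxazole, a five-membered ring. C8-N4 and N7-C1, both triple as drawn, drop to double bonds. None of the drawn bonds breaks outright. The product, `COC(=O)[c:8]1[n:7][c:1](-c2ncco2)[n:5](C)[n:4]1`, has a new five-membered triazole ring made up of C8, N4, N5, C1 and N7; in it C8 bears the ester group, N5 keeps its methyl group as a third substituent, and C1 bears the oxazole ring. Electronic energies in the gas phase, barriers from the separated molecules; both levels on geometries from B3LYP-D3(BJ)/def2-SVP. At B3LYP/def2-SVP this step's barrier is 8.5 kcal/mol, at B3LYP-D3(BJ)/def2-SVP 2.7 kcal/mol: a move by -5.8 kcal/mol. Eight of ten of the 39 steps of its class computed alike show a move between -6.8 kcal/mol and -4.6 kcal/mol, with a median of -5.7 kcal/mol: this step lies inside that span. Take the barrier at B3LYP/def2-SVP of a next step computed alike and add the median of its class; the barrier at B3LYP-D3(BJ)/def2-SVP should lie within 1.1 kcal/mol of that: eight of ten or more of the counted steps lay inside. If nothing is added, this step's barrier at B3LYP/def2-SVP is 5.8 kcal/mol off the one at B3LYP-D3(BJ)/def2-SVP; with the median added the sum reads 2.8 kcal/mol and misses by 0.1 kcal/mol: within the allowance. This step is one of the 39 steps counted.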